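How high is the barrier of this step, and what exactly does "the barrier" mean?

Let us start with the drawing: `FC(F)(F)[CH:9]=[CH2:2].O=[N+]([O-])c1cccc([C:4](=[O:6])[O:1][OH:10])c1>>FC(F)(F)[C@H:9]1[CH2:2][O:10]1.O=[N+]([O-])c1cccc([C:4]([OH:6])=[O:1])c1`. On the left, C9 carries the trifluoromethyl group and C2 is the methylene end of the double bond C2-C9. In the second molecule, O10 is the outer oxygen of the peroxy group. It holds H10 and is joined to O1, and O1 is bonded to C4. C4 also has a double bond to O6 and is attached to a benzene ring with a nitro group. Reading across the arrow, C2-O10 and C9-O10 form, while O10-O1 and O10-H10 break, and H10-O6 forms. C2-C9 drops to a single bond, C4-O6 drops to a single bond, and O1-C4 rises to a double bond.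

As drawn, from left to right, this step is an epoxidation of an alkene by a peracid (the Prilezhaev reaction).

From these structures one would expect the trifluoromethyl group to pull electron density out of the double bond and make it a poorer nucleophile toward the electrophilic oxygen. The nitro group should make the peracid a stronger electrophile and partly compensate. The forecaster concluded that the net barrier would still stand clearly above that of an unactivated alkene.

The forecaster reasoned that the weak oxygen-oxygen bond and the carbon-carbon pi bond would give way to two carbon-oxygen bonds and the strong H10-O6 bond. The three-membered ring would take back part of that gain. The forecaster judged the trifluoromethyl group a spectator in this bookkeeping and expected a balance clearly on the product side.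

Now we need a convention for the numbers. Barriers are counted from the separated molecules; unless something else is named they are given in electronic energy, in the gas phase, at ωB97M-V/def2-TZVP//B3LYP-D3(BJ)/def2-SVP. In the calculation, this step has a barrier of 27.6 kcal/mol in electronic energy above the separated molecules at ωB97M-V/def2-TZVP//B3LYP-D3(BJ)/def2-SVP in the gas phase. The blind forecast of 21.0 kcal/mol for the barrier in electronic energy above the separated molecules at ωB97M-V/def2-TZVP//B3LYP-D3(BJ)/def2-SVP in the gas phase lies 6.6 kcal/mol under the calculated value.

That is one possible starting point for the count. The two molecules can also be counted from the complex they form, the minimum at the reactant end of the path. That starting point gives a barrier of 31.7 kcal/mol in electronic energy above the complex of the two partners at ωB97M-V/def2-TZVP//B3LYP-D3(BJ)/def2-SVP in the gas phase.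

Next, keep the geometries and change the method. The barrier in electronic energy above the separated molecules in the gas phase, always with the saddle point and the minima on both sides as optimised at B3LYP-D3(BJ)/def2-SVP, comes to 16.5 kcal/mol at B3LYP-D3(BJ)/def2-SVP, 18.2 kcal/mol at B3LYP/6-31G(d), 31.9 kcal/mol at M06-2X/def2-TZVP, 21.5 kcal/mol at PBE0-D3(BJ)/def2-TZVP and 27.6 kcal/mol at ωB97M-V/def2-TZVP. Each shift below starts from the level of the geometry. Taking the methods one at a time, going from B3LYP-D3(BJ)/def2-SVP to B3LYP/6-31G(d)//B3LYP-D3(BJ)/def2-SVP, in electronic energy in the gas phase, raises the barrier, counted from the separated molecules, by 1.7 kcal/mol. Next, going from B3LYP-D3(BJ)/def2-SVP to PBE0-D3(BJ)/def2-TZVP//B3LYP-D3(BJ)/def2-SVP, in electronic energy in the gas phase, raises the barrier, counted from the separated molecules, by 5.0 kcal/mol. Then going from B3LYP-D3(BJ)/def2-SVP to M06-2X/def2-TZVP//B3LYP-D3(BJ)/def2-SVP, in electronic energy in the gas phase, raises the barrier, counted from the separated molecules, by 15.4 kcal/mol.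

Solvent comes in last. Going from the gas phase to a conductor-like polarizable continuum model of acetonitrile at B3LYP-D3(BJ)/def2-SVP, in electronic energy, lowers the barrier, counted from the separated molecules, by 1.6 kcal/mol, and going from the gas phase to the SMD (solvation model based on density) continuum model of acetonitrile at B3LYP-D3(BJ)/def2-SVP, in electronic energy, lowers the barrier, counted from the separated molecules, by 1.4 kcal/mol. With the other solvent, going from the gas phase to a conductor-like polarizable continuum model of toluene at B3LYP-D3(BJ)/def2-SVP, in electronic energy, moves the barrier, counted from the separated molecules, by 0.8 kcal/mol, which counts as about the same, and going from the gas phase to the SMD (solvation model based on density) continuum model of toluene at B3LYP-D3(BJ)/def2-SVP, in electronic energy, moves the barrier, counted from the separated molecules, by 0.3 kcal/mol, which counts as about the same.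

Where does the step lead? The path ends with a -56.1 kcal/mol reaction energy in electronic energy between the minima at the two ends of the path at ωB97M-V/def2-TZVP//B3LYP-D3(BJ)/def2-SVP in the gas phase. This step also shows a -56.5 kcal/mol reaction energy in electronic energy between the minima at the two ends of the path at B3LYP-D3(BJ)/def2-SVP in the gas phase. Its two sides show a -49.6 kcal/mol reaction energy in electronic energy between the separate, relaxed molecules of the two sides at ωB97M-V/def2-TZVP//B3LYP-D3(BJ)/def2-SVP in the gas phase. The blind forecast of -55.0 kcal/mol for the reaction energy in electronic energy between the separate, relaxed molecules of the two sides at ωB97M-V/def2-TZVP//B3LYP-D3(BJ)/def2-SVP in the gas phase lies 5.4 kcal/mol under the calculated value.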